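`C[C:3]([CH:8]=[CH2:6])=[CH2:7].C1CC1[CH:9]=[O:1]`

The group on C3 of the diene is the one position that varies in this series, and seven groups are tried there: methyl, formyl, fluoro, trifluoromethyl, cyano, bromo and chloro. The partner is the same in every member, the aldehyde `[O:1]=[CH:9]C1CC1`, whose carbonyl carbon C9 carries a three-membered carbon ring. The methyl member, with the atoms labelled, reacts as `C[C:3]([CH:8]=[CH2:6])=[CH2:7].C1CC1[CH:9]=[O:1]>>C[C:3]1=[CH:8][CH2:6][O:1][C@H:9](C2CC2)[CH2:7]1`, and the labels hold for all seven.

Every member makes the same changes. Two bonds form: the terminal carbon C7 of the diene bonds to C9, and the other terminal carbon C6 bonds to the carbonyl oxygen O1. C3-C8 rises to a double bond. C7-C3 drops to a single bond, C8-C6 drops to a single bond, and C9-O1 drops to a single bond. At the transition state the reacting atoms form a ring of six atoms, running C3, C7, C9, O1, C6, C8.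

What differs sits on C3, an inner carbon of the diene. The group stands one bond from C7 and two bonds from C6, with C8 between them. It stays on C3 in the product, as in `C[C:3]1=[CH:8][CH2:6][O:1][C@H:9](C2CC2)[CH2:7]1`, where C3 belongs to the double bond of a six-membered ring holding one oxygen.

As drawn, the members fall into two groups by the atom bound to C3. In the fluoro, chloro and bromo members, `C=CC(=C)F`, `C=CC(=C)Cl` and `C=CC(=C)Br`, a halogen atom sits there. In the other four, `C=CC(=C)C`, `C=CC(=C)C=O`, `C=CC(=C)C(F)(F)F` and `C=CC(=C)C#N`, a carbon atom sits there, and it carries three hydrogens in the methyl group, a doubly bonded oxygen in the formyl group, three fluorines in the trifluoromethyl group and a triply bonded nitrogen in the cyano group.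

Three questions are open. How high is the barrier for each group? Does another quantity change from member to member along with it? How far have the two new bonds come at the transition state?

For the energies that come next, barriers are counted from the separated molecules; unless something else is named they are given in electronic energy, in the gas phase, at ωB97M-V/def2-TZVP//B3LYP-D3(BJ)/def2-SVP. First the methyl and formyl groups: the barrier in electronic energy above the separated molecules at ωB97M-V/def2-TZVP//B3LYP-D3(BJ)/def2-SVP in the gas phase for the methyl member, 27.9 kcal/mol, and that for the formyl member, 27.0 kcal/mol, are about the same. The next pair sets a halogen beside a carbon-bound group: the barrier in electronic energy above the separated molecules at ωB97M-V/def2-TZVP//B3LYP-D3(BJ)/def2-SVP in the gas phase for the fluoro member, 27.0 kcal/mol, and that for the trifluoromethyl member, 27.3 kcal/mol, are about the same. The cyano and bromo groups make a further pair: the barrier in electronic energy above the separated molecules at ωB97M-V/def2-TZVP//B3LYP-D3(BJ)/def2-SVP in the gas phase for the bromo member, 27.2 kcal/mol, is lower than that for the cyano member, 28.3 kcal/mol. The chloro member has a barrier for the chloro member of 27.1 kcal/mol in electronic energy above the separated molecules at ωB97M-V/def2-TZVP//B3LYP-D3(BJ)/def2-SVP in the gas phase. The seven groups span a range of 1.3 kcal/mol between the lowest and the highest value of the barrier in electronic energy above the separated molecules at ωB97M-V/def2-TZVP//B3LYP-D3(BJ)/def2-SVP in the gas phase in the series.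

Does the reaction energy change along with the barrier? Closing the ring with the methyl group on C3 comes with a reaction energy for the methyl member of -24.8 kcal/mol in electronic energy between the separate, relaxed molecules of the two sides at ωB97M-V/def2-TZVP//B3LYP-D3(BJ)/def2-SVP in the gas phase. The formyl group on C3 brings a reaction energy for the formyl member of -28.6 kcal/mol in electronic energy between the separate, relaxed molecules of the two sides at ωB97M-V/def2-TZVP//B3LYP-D3(BJ)/def2-SVP in the gas phase. Fluorine on C3 gives a reaction energy for the fluoro member of -24.5 kcal/mol in electronic energy between the separate, relaxed molecules of the two sides at ωB97M-V/def2-TZVP//B3LYP-D3(BJ)/def2-SVP in the gas phase. The calculation assigns a reaction energy for the trifluoromethyl member of -27.8 kcal/mol in electronic energy between the separate, relaxed molecules of the two sides at ωB97M-V/def2-TZVP//B3LYP-D3(BJ)/def2-SVP in the gas phase. The cyano group on C3 comes with a reaction energy for the cyano member of -26.1 kcal/mol in electronic energy between the separate, relaxed molecules of the two sides at ωB97M-V/def2-TZVP//B3LYP-D3(BJ)/def2-SVP in the gas phase. Bromine on C3 gives a reaction energy for the bromo member of -25.8 kcal/mol in electronic energy between the separate, relaxed molecules of the two sides at ωB97M-V/def2-TZVP//B3LYP-D3(BJ)/def2-SVP in the gas phase. Chlorine on C3 gives a reaction energy for the chloro member of -25.6 kcal/mol in electronic energy between the separate, relaxed molecules of the two sides at ωB97M-V/def2-TZVP//B3LYP-D3(BJ)/def2-SVP in the gas phase. Across the series the barrier in electronic energy above the separated molecules at ωB97M-V/def2-TZVP//B3LYP-D3(BJ)/def2-SVP in the gas phase shows no usable straight-line relation with the reaction energy in electronic energy between the separate, relaxed molecules of the two sides at ωB97M-V/def2-TZVP//B3LYP-D3(BJ)/def2-SVP in the gas phase.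

Next come the two distances between the reacting atoms. The optimised structures of the carbon-bound groups have 2.04 Å for C7-C9 and 2.04 Å for C6-O1 at the transition state of the methyl member, then 2.06 Å for C7-C9 and 2.00 Å for C6-O1 at the transition state of the formyl member. The remaining two of that group have 2.06 Å for C7-C9 and 1.96 Å for C6-O1 at the transition state of the trifluoromethyl member and 2.06 Å for C7-C9 and 1.98 Å for C6-O1 at the transition state of the cyano member. The halogen group has 2.04 Å for C7-C9 and 2.01 Å for C6-O1 at the transition state of the fluoro member, 2.05 Å for C7-C9 and 2.00 Å for C6-O1 at the transition state of the chloro member and 2.05 Å for C7-C9 and 2.00 Å for C6-O1 at the transition state of the bromo member.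

How far has each new bond come on its way to the product? The bond orders are of Wiberg's kind, in the IAO basis, at B3LYP-D3(BJ)/def2-SVP. With the methyl group on C3, C7-C9 has covered 48% of the way to its product bond order at the transition state of the methyl member, and C6-O1 has covered 36% of the way to its product bond order. With the trifluoromethyl group on C3, C7-C9 has covered 46% of the way to its product bond order at the transition state of the trifluoromethyl member, and C6-O1 has covered 41% of the way to its product bond order. With the cyano group on C3, C7-C9 has covered 46% of the way to its product bond order at the transition state of the cyano member, and C6-O1 has covered 39% of the way to its product bond order. With fluorine on C3, C7-C9 has covered 49% of the way to its product bond order at the transition state of the fluoro member, and C6-O1 has covered 38% of the way to its product bond order.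

And where does the saddle point lie on the path? The transition state is central in all seven members.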